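Start with the ketene `CC(C)[C:4](C)=[C:3]=O`: C4 carries a methyl group and an isopropyl group and is doubly bonded to C3, which holds a terminal oxygen by a second double bond. C3 carries no other group. The partner is the aldehyde `COC(=O)[CH:7]=[O:6]`: C7 carries one hydrogen and a methyl ester group and is doubly bonded to O6. The ester group has a carbonyl of its own, but none of its atoms is labelled, and it is carried through the reaction unchanged. Neither partner contains a ring, and no structure bears a formal charge.

The product as drawn is `COC(=O)[C@@H:7]1[C@:4](C)(C(C)C)[C:3](=O)[O:6]1`. Its ring has four atoms, two from each partner: O6, C3, C4 and C7, and then back to O6. The ring contains one oxygen and has a carbonyl carbon next to that oxygen, so the product is a lactone, a four-membered one.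

Setting the two sides of the drawing against each other, two bonds form: C4-C7 forms, and C3-O6 forms. C4-C3 drops to a single bond, and C7-O6 drops to a single bond. The terminal oxygen on C3 stays doubly bonded there, so C3 ends as the carbonyl carbon of the ring. C4 ends as a quaternary carbon, bound to the methyl group, the isopropyl group, C3 and C7. C7 keeps its hydrogen and its ester group and is now bound to O6 and C4 as well. Both C4 and C7 are stereocentres in the product as drawn, and they are neighbours in the ring. No atom is lost and no hydrogen changes its place, so the product holds every atom of both partners.

How high is the barrier on the way to this ring?

No structure was relaxed in a solvent: each number there rests on single points at the gas-phase geometries and is set against the gas phase; energies are electronic, at B3LYP-D3(BJ)/def2-SVP, the barrier counted from the complex of the two partners; 0.5 kcal/mol or less counts as about the same. The calculation arrives at a barrier of 27.8 kcal/mol in the gas phase. The conductor-like model lowers the barrier by 0.8 kcal/mol in acetonitrile and lowers it by 0.4 kcal/mol in toluene: the second counts as about the same as in the gas phase. SMD lowers the barrier by 0.7 kcal/mol in acetonitrile and lowers it by 0.2 kcal/mol in toluene: the second counts as about the same as in the gas phase. The conductor-like model and SMD lie within 0.5 kcal/mol of each other in the barrier, for each solvent. The charges are IAO charges. The labelled atoms are, as drawn, C3 and C4 of the ketene and C7 and O6 of the aldehyde: C4-C7 forms, C3-O6 forms, C4-C3 drops to a single bond and C7-O6 drops to a single bond. At the transition state the labelled atoms bear about as much charge, signs aside, as at the reactant end of the path. Of every 100 steps computed alike whose labelled atoms bear about as much charge, signs aside, at the transition state, acetonitrile in the conductor-like model lowers the barrier in 51, leaves it about the same in 33 and raises it in 16: this step is one of the 51 with the lower barrier; in SMD acetonitrile lowers this step's barrier.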